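A: The bonds to be made and broken, read off `COC(=O)C[C:1]#[N+:6][CH-:5]/[CH:8]=[CH:4]/C>>COC(=O)C[C:1]1=[N:6][CH:5]=[CH:8][C@H:4]1C`: C1-C4 forms, and no bond breaks outright. C5-C8 rises to a double bond, C1-N6 drops from a triple to a double bond, and C8-C4 drops to a single bond.

B: Where do the formal charges sit?

A: On the left, C5 bears the formal negative charge and N6 the formal positive one. On the right, both atoms are neutral. The product `COC(=O)C[C:1]1=[N:6][CH:5]=[CH:8][C@H:4]1C` holds a five-membered ring. The methyl group stays on C4, and the methylene carrying the ester group stays on C1.

B: What do we call this step?

A: The step drawn here, read from left to right, is a 1,5-electrocyclisation of a C-vinyl nitrile ylide.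

B: How high is the climb to the saddle point? Does "the barrier" stand for one number or for several? And from where does the count start?

A: We fix a convention. The setting, unless another is named: electronic energy, ωB97M-V/def2-TZVP//B3LYP-D3(BJ)/def2-SVP, the gas phase, with a barrier measured from the reactant at its lowest located minimum. In that convention the step meets a barrier that comes to 10.2 kcal/mol in electronic energy above the reactant at its lowest located minimum at ωB97M-V/def2-TZVP//B3LYP-D3(BJ)/def2-SVP in the gas phase.

B: That is the bare electronic energy. What comes next?

A: Zero-point energy is the vibrational energy that a molecule keeps even in its lowest state, and the bare electronic energy leaves it out. With that term the step shows a barrier that comes to 10.1 kcal/mol in electronic energy with zero-point energy above the reactant at its lowest located minimum at ωB97M-V/def2-TZVP//B3LYP-D3(BJ)/def2-SVP in the gas phase. The barrier, counted from the reactant at its lowest located minimum, moves by 0.1 kcal/mol when electronic energy with zero-point energy takes the place of electronic energy at B3LYP-D3(BJ)/def2-SVP in the gas phase: the two values count as about the same.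

B: And the enthalpy?

A: The enthalpy gives a barrier that comes to 9.4 kcal/mol in enthalpy above the reactant at its lowest located minimum at ωB97M-V/def2-TZVP//B3LYP-D3(BJ)/def2-SVP in the gas phase.

B: Free energy now, with the harmonic treatment.

A: For free energy the saddle point carries a barrier that comes to 11.3 kcal/mol in free energy (harmonic, 1 atm) above the reactant at its lowest located minimum at ωB97M-V/def2-TZVP//B3LYP-D3(BJ)/def2-SVP in the gas phase. The barrier, counted from the reactant at its lowest located minimum, rises by 1.1 kcal/mol when free energy (harmonic, 1 atm) takes the place of electronic energy at B3LYP-D3(BJ)/def2-SVP in the gas phase.

B: What does the standard state do to it?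

A: Going to the other standard state, the step shows a barrier that comes to 11.3 kcal/mol in free energy (harmonic, 1 M) above the reactant at its lowest located minimum at ωB97M-V/def2-TZVP//B3LYP-D3(BJ)/def2-SVP in the gas phase.

B: And the treatment of the low modes?

A: With the low modes handled after Grimme, the step shows a barrier that comes to 11.0 kcal/mol in free energy (low modes after Grimme, 1 atm) above the reactant at its lowest located minimum at ωB97M-V/def2-TZVP//B3LYP-D3(BJ)/def2-SVP in the gas phase. Under the same treatment, the other standard state brings a barrier that comes to 11.0 kcal/mol in free energy (low modes after Grimme, 1 M) above the reactant at its lowest located minimum at ωB97M-V/def2-TZVP//B3LYP-D3(BJ)/def2-SVP in the gas phase.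

B: All of these start from the reactant at its lowest located minimum. Is there a second zero here?

A: The minimum at the reactant end of the path is a starting point of its own. Counted from it, the step meets a barrier that comes to 9.2 kcal/mol in electronic energy above the minimum at the reactant end of the path at ωB97M-V/def2-TZVP//B3LYP-D3(BJ)/def2-SVP in the gas phase.

B: Where does the step lead?

A: The step has a reaction energy that comes to -49.6 kcal/mol in electronic energy between the minima at the two ends of the path at ωB97M-V/def2-TZVP//B3LYP-D3(BJ)/def2-SVP in the gas phase.

B: The step shows a reaction energy that comes to -40.8 kcal/mol in electronic energy between the minima at the two ends of the path at B3LYP-D3(BJ)/def2-SVP in the gas phase.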